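Notes to self on the azide plus alkyne ring closure, forecast against calculation.

On seeing the structures, the forecaster thought of a dipolar cycloaddition in which the ring would close through a single transition state. The whole step is `N#CC[N:7]=[N+:8]=[N-:1].CCO[C:4]#[CH:9]>>CCO[c:4]1[n:1][n:8][n:7](CC#N)[cH:9]1`. What can be read off the drawing: an azide chain N7, N8, N1 with a cyanomethyl group on N7, and an alkyne whose C4 bears an ethoxy group while C9 bears only hydrogen. N7-C9 forms and N1-C4 forms, and the product is a five-membered ring.

The forecaster reasoned that the ethoxy group would push electron density toward C9. It reasoned that the occupied orbital of the alkyne would therefore have its biggest lobe on C9. The cyanomethyl group was expected to pull density from the azide and bring its empty orbital down, with the biggest lobe mistakenly expected on N7; in an azide that lobe lies on the terminal nitrogen, here N1. From that premise, the forecaster concluded that the main interaction would be the one between C9 and N7, the very pairing this path has. That supposed match of lobes should bring the barrier below what a plain azide with a plain alkyne would need, and the forecaster guessed its barrier on that footing.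

The same polarisation should make the two new bonds unequal at the saddle point. N7-C9 was expected to be the tighter contact, and N1-C4 was expected to be the wider one, since the forecaster thought, on the same mistaken premise about the azide, that the lobes at those two atoms would be small. On position along the path, the forecaster argued that the alkyne would only be starting to bend, but that the ring would already be taking shape. It guessed a central transition state.

Now the calculation. Names, to keep them straight: partner A is `N#CC[N:7]=[N+:8]=[N-:1]`, which bears N1, N7 and N8, and partner B is `[CH:9]#[C:4]OCC`, which bears C4 and C9. As for the shape of the path, the path runs in one stage.

Geometry comes up at once, starting with the contact between the substituted nitrogen and the terminal carbon. The optimised saddle point has N7-C9 at 2.18 Å at the transition state. The forecast of 2.15 Å for N7-C9 was 0.03 Å too short, which counts as a hit. The other contact, at the ethoxy-bearing carbon, comes out as N1-C4 at 2.31 Å. For this second distance, the forecast of 2.40 Å for N1-C4 was 0.09 Å too long, which counts as a hit. For reference, the finished ring has N7-C9 at 1.37 Å at the product end of the path and N1-C4 at 1.36 Å.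

Next question: what do the frontier orbitals of the two molecules look like? In the calculation, the gap from the HOMO of partner A to the LUMO of partner B at B3LYP-D3(BJ)/def2-SVP, 9.2 eV, is larger than the gap from the HOMO of partner B to the LUMO of partner A at B3LYP-D3(BJ)/def2-SVP, 5.0 eV. A word on definitions, needed from here on: bond orders are Wiberg bond orders in the IAO basis and charges are IAO charges, at B3LYP-D3(BJ)/def2-SVP. On the flow of charge at the saddle point, partner B has given up 0.04 e of charge at the transition state.

What does it cost to get there? Convention for all energies in these notes: barriers are counted from the complex of the two partners; unless something else is named they are given in electronic energy with zero-point energy, in the gas phase, at PBE0-D3(BJ)/def2-TZVP//B3LYP-D3(BJ)/def2-SVP. I also want the spread over functionals noted down. One of the other functionals yields a 26.8 kcal/mol barrier in electronic energy with zero-point energy above the complex of the two partners at M06-2X/def2-TZVP//B3LYP-D3(BJ)/def2-SVP in the gas phase. The geometry level itself yields a 20.2 kcal/mol barrier in electronic energy with zero-point energy above the complex of the two partners at B3LYP-D3(BJ)/def2-SVP in the gas phase. The ring closure comes with a reaction energy of -76.1 kcal/mol in electronic energy with zero-point energy between the minima at the two ends of the path at PBE0-D3(BJ)/def2-TZVP//B3LYP-D3(BJ)/def2-SVP in the gas phase. The reference number for the climb is a 22.0 kcal/mol barrier in electronic energy with zero-point energy above the complex of the two partners at PBE0-D3(BJ)/def2-TZVP//B3LYP-D3(BJ)/def2-SVP in the gas phase. Set against that, the blind forecast of 23.0 kcal/mol for the barrier in electronic energy with zero-point energy above the complex of the two partners at PBE0-D3(BJ)/def2-TZVP//B3LYP-D3(BJ)/def2-SVP in the gas phase was 1.0 kcal/mol too high, which counts as a hit.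

Finally, how far have the bonds come at the saddle point? The two new contacts show a bond order of 0.28 for N7-C9 at the transition state and a bond order of 0.25 for N1-C4. The triple bond of the alkyne still shows a bond order of 2.42 for C9-C4, and the azide end shows a bond order of 2.17 for N8-N1. Expressed as progress, on average the two forming bonds stand at 21% of their change in bond order. The computed measure of evenness is a synchronicity of 0.91 at the transition state. On where the saddle point sits along the path, the blind forecast that the transition state would be central does not hold: the transition state is early. For steps much like this one the more reliable ωB97M-V/def2-TZVP puts the reaction energy about 3 kcal/mol higher than PBE0-D3(BJ)/def2-TZVP does, which would make it about -73 kcal/mol with zero-point energy for this step. On the same geometries ωB97M-V/def2-TZVP puts this step's barrier about 3 kcal/mol lower than M06-2X/def2-TZVP does.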